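`CCOC(=O)/[CH:7]=[CH:1]/[O:3][CH2:4][C:8]#[CH:2]>>CCOC(=O)[C@H:7]([CH:2]=[C:8]=[CH2:4])[CH:1]=[O:3]`

`Clc1ccccc1/[CH:7]=[CH:1]/[O:3][CH2:4][C:8]#[CH:2]>>Clc1ccccc1[C@@H:7]([CH:2]=[C:8]=[CH2:4])[CH:1]=[O:3]`

As drawn, from left to right, either reaction is a propargyl Claisen-type [3,3]-sigmatropic rearrangement to an allene.

Both reactions involve the same six-atom chain, C7, C1, O3, C4, C8, C2, and each reactant is an enol ether whose oxygen O3 carries a propargyl group. C7 and C1 are joined by a double bond, C1 is bonded to O3, O3 to the methylene carbon C4, and C4 to C8, which is joined to the terminal carbon C2 by a triple bond. In both reactions one new bond forms, C7-C2, between the two ends of the chain, and one bond breaks, O3-C4, in its middle. C1-O3 rises to a double bond, C4-C8 rises to a double bond, and C7-C1 drops to a single bond; C8-C2, a triple bond in the reactant, is drawn as a double bond in the product. The one group that is changed sits on C7, an atom that gains a bond. In the ethoxycarbonyl member it is an ethyl ester group bonded through its carbonyl carbon; in the 2-chlorophenyl member it is a benzene ring bonded to C7, with chlorine on the ring carbon next to the point of attachment. Each product is an aldehyde with C1 as its formyl carbon, and C7 carries that formyl group, the changed group, a hydrogen and an allene unit made of C2, C8 and C4.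

The geometries come from B3LYP-D3(BJ)/def2-SVP for both levels; either member's barrier starts from the reactant at its lowest located minimum; the barriers are told in electronic energy, in the gas phase; a gap is called only where it is larger than 1.0 kcal/mol.

For the ethoxycarbonyl member the barrier at B3LYP-D3(BJ)/def2-SVP is 30.2 kcal/mol, for the 2-chlorophenyl member it is 27.1 kcal/mol: the two lie 3.1 kcal/mol apart, and the 2-chlorophenyl member has the lower barrier.

At B3LYP-D3(BJ)/def2-TZVP one finds a barrier of 29.0 kcal/mol for the ethoxycarbonyl member and of 25.6 kcal/mol for the 2-chlorophenyl member: the two lie 3.4 kcal/mol apart, and the 2-chlorophenyl member has the lower barrier.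

With the change of level the ethoxycarbonyl member's barrier moves by -1.2 kcal/mol and the 2-chlorophenyl member's by -1.5 kcal/mol; with its sign, as the 2-chlorophenyl member's barrier less the ethoxycarbonyl member's, the gap reads -3.1 kcal/mol and then -3.4 kcal/mol: a move of 0.3 kcal/mol.

For the 79 pairs counted in this class, which 54 reactions make up, the median size of a barrier's move is 1.2 kcal/mol, that of a gap's move 0.3 kcal/mol; 0.4 kcal/mol or less holds for eight of ten gaps; counted over the 64 pairs whose gap is called at B3LYP-D3(BJ)/def2-SVP: the same order at B3LYP-D3(BJ)/def2-TZVP in 64, the other order in none, too close to call in none; this pair is one of those counted.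

Should a further pair of this class come up, carry the gap over from B3LYP-D3(BJ)/def2-SVP to B3LYP-D3(BJ)/def2-TZVP unchanged and allow 0.4 kcal/mol, which covers eight cases of ten; a single barrier is another matter: its median move, 1.2 kcal/mol, is at least twice the gap's, 0.3 kcal/mol; what is counted is how the change of level carries through a pair, not the error of either level.

The gap of this pair moves by 0.3 kcal/mol, which lies within the 0.4 kcal/mol of eight in ten; the pair's order holds: the 2-chlorophenyl member has the lower barrier at B3LYP-D3(BJ)/def2-SVP and at B3LYP-D3(BJ)/def2-TZVP.

How often such an estimate holds was counted on some computed cases of the class; for further cases it may hold less often.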